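What exactly changes between the two sides of this step, atom by atom?

Start with the groups around the reacting atoms in the drawing: `N#CC[N:5]=[N+:2]=[N-:9].CC(C)(C)[CH:6]=[CH2:7]>>CC(C)(C)[C@H:6]1[N:9]=[N:2][N:5](CC#N)[CH2:7]1`.

As drawn, from left to right, this step is a 1,3-dipolar cycloaddition of an azide to an alkene.

In the azide, the nitrogen chain runs N5, N2, N9, with a formal positive charge on N2 and a formal negative charge on the end atom N9. N5 carries a methylene group, and that methylene carries a cyano group. In the alkene, the double bond joins C6 and C7. C6 bears one hydrogen and a tert-butyl group, while C7 is a methylene end with two hydrogens.

The two molecules on the left become one molecule on the right, and it contains a five-membered ring. Its atoms, in order, are C6, N9, N2, N5 and C7. Two bonds are new: N5-C7 joins the substituted azide nitrogen to the methylene end of the alkene, and N9-C6 joins the terminal azide nitrogen to the carbon with the tert-butyl group. C7-C6 drops to a single bond, and N5-N2 drops to a single bond. The double bond of the ring lies between N2 and N9, and neither atom bears a formal charge on this side. C6 is drawn as a stereocentre with one configuration.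

The two levels differ in how the energy is computed, not in the structures: the geometries are those of B3LYP-D3(BJ)/def2-SVP; each reaction energy is taken between the separate, relaxed molecules of the two sides; the energies are electronic, in the gas phase.

The reaction energy of this step is -26.6 kcal/mol at B3LYP/def2-SVP, -34.1 kcal/mol at B3LYP-D3(BJ)/def2-SVP; the shift is -7.5 kcal/mol.

For this class (636 counted steps), the shift has its median at -7.5 kcal/mol; -9.2 kcal/mol to -6.0 kcal/mol holds eight of ten; this step, one of those counted, lies inside that span.

As to a further step of the class, its reaction energy at B3LYP/def2-SVP less 7.5 kcal/mol stands for the one at B3LYP-D3(BJ)/def2-SVP, allowing 1.7 kcal/mol, that span's farthest reach from its median; that margin is on the change of level alone.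

Worked on this step, -26.6 kcal/mol less 7.5 kcal/mol makes -34.1 kcal/mol: the value at B3LYP-D3(BJ)/def2-SVP, to the tenth.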